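Which bonds have to be made and broken, and between which atoms, in `Clc1ccc([C:6]#[N+:7][S-:3])cc1.OC[C:5]#[CH:4]>>OC[c:5]1[s:3][n:7][c:6](-c2ccc(Cl)cc2)[cH:4]1`?

As drawn, from left to right, this step is a 1,3-dipolar cycloaddition of a nitrile sulfide to an alkyne.

Start with the new bonds: C6-C4 forms and S3-C5 forms, and each joins an atom of one molecule to an atom of the other. No pair of bonded atoms comes apart, yet two triple bonds are gone: C6-N7 is triple on the left and double on the right, and C4-C5 is triple on the left and double on the right. Now look at what carries these atoms. One reactant is the nitrile sulfide, a chain of C6, N7 and S3, with a formal positive charge on N7 and a formal negative charge on S3. C6 also carries a benzene ring with a chlorine para to C6. The other reactant is an alcohol and a terminal alkyne: C4 carries one hydrogen, and C5 carries the hydroxymethyl group. The product is one neutral molecule, built on a five-membered ring of one sulfur, one nitrogen and three carbons. In that ring, C4 stands between C5 and C6, and S3 stands between N7 and C5.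

Only the level of the energy changes: the geometries are those of B3LYP-D3(BJ)/def2-SVP; the energies are electronic, in the gas phase; each reaction energy is taken between the separate, relaxed molecules of the two sides.

This step's reaction energy is -74.8 kcal/mol at B3LYP/def2-SVP and -82.4 kcal/mol at B3LYP-D3(BJ)/def2-SVP, a shift of -7.6 kcal/mol.

In this class, with 396 steps counted, the same change of level shifts the reaction energy by -8.8 kcal/mol in the median, by -10.6 kcal/mol to -7.0 kcal/mol in eight of ten; this step, one of those counted, lies inside that span.

With a further step of this class in hand, its reaction energy at B3LYP/def2-SVP less 8.8 kcal/mol stands for the one at B3LYP-D3(BJ)/def2-SVP, usually to within 1.8 kcal/mol (how far the span above reaches from its median); what the margin covers is the shift's spread among the counted steps, not the error of either level.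

Applied to this step, the rule turns -74.8 kcal/mol into -83.6 kcal/mol (less 8.8 kcal/mol); the calculation at B3LYP-D3(BJ)/def2-SVP has -82.4 kcal/mol, a gap of 1.2 kcal/mol, inside the margin.

How often such an estimate holds was counted on some computed cases of the class; for further cases it may hold less often.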